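The bonds to track in `CC(C)(C)O[C:5]1=[CH:3][O:6][C@H:7]1C>>CC(C)(C)O/[C:5](=[CH:7]\C)[CH:3]=[O:6]` are O6-C7, O6-C3, C5-C7 and C3-C5.

As drawn, from left to right, this step is a four-electron ring opening of a 2H-oxete.

Reactant, `C[C@@H:7]1[O:6][CH:3]=[C:5]1OC(C)(C)C`: a four-membered ring of three carbons and one oxygen, running C5, C3, O6, C7 and back to C5. The ring's double bond joins C5 and C3. C3 carries one hydrogen and is bonded to the ring oxygen O6. C5 carries the tert-butoxy group through that group's own oxygen, which stands outside the ring. C7 is the saturated ring carbon: it holds one hydrogen and one methyl group, and it is the molecule's stereocentre. O6 has two single bonds, one to C3 and one to C7.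

Bond by bond: O6-C7 breaks. O6-C3 rises to a double bond, C5-C7 rises to a double bond, and C3-C5 drops to a single bond. O6 and C7 are the one pair of atoms that comes apart; the other three pairs stay bonded. The tert-butoxy group and the methyl group keep all their bonds, and so do the hydrogens on C3 and C7.

The product, `C/[CH:7]=[C:5](/[CH:3]=[O:6])OC(C)(C)C`, is an open chain. C3 is now an aldehyde carbon, with O6 as its carbonyl oxygen. The new double bond between C5 and C7 carries the tert-butoxy group on C5 and the methyl group on C7, and as drawn these two stand on the same side of it.

The geometries come from B3LYP-D3(BJ)/def2-SVP; the barriers, electronic energies in the gas phase, count from the reactant at its lowest located minimum.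

This step's barrier reads 25.5 kcal/mol at B3LYP/def2-SVP and 24.2 kcal/mol at B3LYP-D3(BJ)/def2-SVP, a move by -1.3 kcal/mol.

The class's own record, 206 steps computed alike: a median move of -0.5 kcal/mol, eight of ten from -0.9 kcal/mol to 0.0 kcal/mol: this step lies under the lower end of that span.

Between B3LYP/def2-SVP and B3LYP-D3(BJ)/def2-SVP the class's median move is small, -0.5 kcal/mol: on a next step of this class computed alike it is the allowance that counts: 0.5 kcal/mol around the barrier at B3LYP/def2-SVP with the median added, as in eight of ten or more of these steps.

For this step the sum did not come within the allowance: 25.0 kcal/mol, 0.8 kcal/mol from its barrier at B3LYP-D3(BJ)/def2-SVP.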